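I start from what the forecaster could see: the two drawn structures, the bonds that change, the level and the medium. What it could not see is any number of the calculation.

The reactant is `[CH2:3]=[C:9]([O:6][CH2:5]/[CH:1]=[CH:2]/F)O[Si](C)(C)C`. The product is `[CH2:5]=[CH:1][C@H:2](F)[CH2:3][C:9](=[O:6])O[Si](C)(C)C`. I read the change off the drawing. C3-C2 forms. O6-C5 breaks. C9-O6 rises to a double bond. C5-C1 rises to a double bond. C3-C9 drops to a single bond. C1-C2 drops to a single bond. The reacting atoms form a ring of six atoms at the transition state, a chair. The fluorine stands on C2. The silyloxy group stands on C9.

Now the forecast. The forecaster reasoned that bond making and bond breaking would overlap in time. It expected the new carbon-carbon bond to be still long at the saddle point. It expected the carbon-oxygen bond to be stretched beyond its ether length there. The forecaster thought that the silyloxy group would weaken the breaking bond and would bring the barrier down. The forecaster judged the fluorine to be a mild perturbation that might push the barrier up a little. The forecaster assumed that the two bond changes would be comparably advanced, so it expected a central transition state.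

I go to the geometry. I take the forming bond. The optimised saddle point has a C3-C2 distance of 2.43 Å at the transition state. On this length: the forecast of 2.22 Å for C3-C2 is 0.21 Å shorter than the calculated value. I commit to that and move on to the breaking bond. At the start the structure has an O6-C5 distance of 1.43 Å at the reactant end of the path. The saddle point shows an O6-C5 distance of 1.87 Å at the transition state. The forecast of 2.05 Å for O6-C5 is 0.18 Å longer than the calculated value.

Is this a true saddle point? The vibrational analysis finds a single imaginary frequency of 462i cm-1. What moves in that mode? O6-C5 makes up 64% of the stretching of the two forming and breaking bonds in the imaginary mode.

Next I need the energy. One convention beforehand: unless something else is named, an energy here is an electronic energy at ωB97M-V/def2-TZVP on geometries from B3LYP-D3(BJ)/def2-SVP in the gas phase, and a barrier is counted from the reactant at its lowest located minimum. How high is the climb? The calculation gives a 24.2 kcal/mol barrier in electronic energy above the reactant at its lowest located minimum at ωB97M-V/def2-TZVP//B3LYP-D3(BJ)/def2-SVP in the gas phase. For the height, the blind forecast of 22.0 kcal/mol for the barrier in electronic energy above the reactant at its lowest located minimum at ωB97M-V/def2-TZVP//B3LYP-D3(BJ)/def2-SVP in the gas phase lies 2.2 kcal/mol under the calculated value. On the other side of the saddle stands a reaction energy in electronic energy between the separate, relaxed molecules of the two sides at ωB97M-V/def2-TZVP//B3LYP-D3(BJ)/def2-SVP in the gas phase that comes to -35.9 kcal/mol.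

What remains is how far the bonds have come. I need a measure for that: the charges are IAO charges and the bond orders are of Wiberg's kind, in the IAO basis, at B3LYP-D3(BJ)/def2-SVP. I take the two bonds one by one. C3-C2 has made 26% of its change in bond order at the transition state. O6-C5 has made 49% of its change in bond order. I set them side by side: at the transition state, O6-C5 is further along than C3-C2. By this measure the two bond changes are less evenly advanced than the forecaster assumed. On average the two forming and breaking bonds stand at 37% of their change in bond order at the transition state. Where does that place the saddle point on the path? The blind forecast that the transition state would be central does not hold: the saddle point is early.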